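How high is the barrier to closing this ring?

Here is the step as drawn: `Fc1c(cccc1)OCC(c1[c:9]c(c(O)c([N+]([O-])=O)c1)OC[CH:2]=[CH2:4])=O>>c1c(OCC(c2[c:9]3c(c(c(c2)[N+](=O)[O-])O)OC[C@@H:2]3[CH2:4])=O)c(F)ccc1`.

The reaction is a five-membered ring closure by an aryl radical on an allyl group.

I read it the way I read any drawn ring closure, by finding the atoms that have to change. C9 is the ring carbon that carries the radical in the drawing. One of its neighbours on the benzene ring bears the oxygen of the allyl ether, and the other bears the ketone side chain with its fluorophenoxy group. Further round the same ring stand a nitro group and a hydroxyl group. The allyl group has its double bond between C2 and C4, and C2 is the inner carbon of the two.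

One bond forms, C2-C9, and as drawn none breaks. C4-C2 falls to a single bond. In the product the radical sits on C4, a methylene attached to C2, which is now a member of the new ring.

Two questions on geometry come next. How close do C2 and C9 get at the transition state, and what has happened to the double bond there? In the reactant the double bond shows a C4-C2 distance of 1.32 Å at the path's reactant end. The transition state has C2-C9 at 2.33 Å at the saddle point and a C4-C2 distance of 1.34 Å at the transition state. The product has C2-C9 at 1.52 Å at the product end of the path and a C4-C2 distance of 1.49 Å at the product end.

Now the cost of the closure, and where the step ends. Here counting starts at the reactant-side minimum, with gas-phase free energy (low modes after Grimme, at 298 K and 1 atm). A neural network potential named OrbMol v2 supplied the energies and coordinates. Closing the ring onto C2 has a barrier of 3.2 kcal/mol. The step comes out with a reaction energy of -30.9 kcal/mol, from start to end of the path. The path was followed from one starting conformer. The potential was trained to match ωB97M-V in def2-TZVPD.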